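A: On both sides of each step every bond stays in place, and each amide nitrogen keeps its hydrogen and its ring.

B: In each the step is a rotation around the carbon-nitrogen bond in an N-aryl amide.

A: What supplied the numbers?

B: The source of both energies and geometries is OrbMol v2, a neural network potential.

A: Show me the first molecule.

B: Case A: `C[CH:4]([C:5]([NH:6][c:1]1cc2nn(nc2cc1C)-c1ccc(cc1)Cl)=[O:3])C`. N6 carries H6 and C1, a carbon of a benzene ring fused to a triazole ring, whose middle nitrogen bears a chlorophenyl group. A methyl group stands on the ring carbon beside C1, and C5 carries O3 and C4, the centre of an isopropyl group.

A: At the outset C1 of case A stands on the side of O3, and at the finish H6 does. At the outset C5-N6 of case A is 1.37 Å, at the top 1.45 Å, at the finish 1.37 Å. C1-N6 of case A turns as well on the way, and C5-C4 of case A turns as well on the way.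

B: Case B: `[NH:10]([C:8]([C@H](C)[C@H]1Cc2c(c(O)cc(C)c2CC1)C)=[O:11])[c:7]1nccc(c1[N+]([O-])=O)C`. N10 carries H10 and C7, a pyridine carbon between the ring nitrogen and a carbon holding a nitro group. C8 carries O11 and a methyl-bearing carbon that leads to a fused ring system with a hydroxyl group.

A: The side of O11 of case B is held by H10 at the outset and by C7 at the finish. C8-N10 of case B goes from 1.40 Å at the outset to 1.45 Å at the top and to 1.39 Å at the finish. N10-C7 of case B turns as well on the way.

B: Case C: `C1CC(CCN1C)C(=O)N1C(c2c(C1)[c:15](n[nH]2)[NH:17][C:12](=[O:14])c1[o:16]ccc1)(C)C`. N17 carries H17 and C15, a carbon of a pyrazole ring fused to a saturated nitrogen ring. C12 carries O14 and a furan ring, whose oxygen is O16, and a methylpiperidine sits far off on another amide.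

A: At the outset C15 of case C stands on the side of O14, and at the finish H17 does. C12-N17 of case C reads 1.44 Å at the top, against 1.36 Å at the outset and 1.37 Å at the finish. H17···O16 of case C is 2.3 Å at the outset, 3.4 Å at the top and 3.8 Å at the finish. A turn about C15-N17 of case C comes with the motion.

B: How do the barriers rank?

A: The zero is the starting form, with gas-phase electronic energy.

B: The calculation finds a 13.9 kcal/mol barrier for case A and an 8.9 kcal/mol barrier for case B. The third molecule makes a climb of 18.9 kcal/mol to the saddle point for case C.

A: One starting conformer of each molecule was followed.

B: And the finishes? The step of case A ends 1.2 kcal/mol above its start. The end minus the start of case B is 0.6 kcal/mol, too little to call one the lower. The second minimum of case C sits 5.5 kcal/mol above the first.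

A: From the lowest barrier to the highest the order is case B, case A, case C.

B: What else enters that order?

A: These molecules differ in more than the groups next to the axis.

B: How many routes were traced?

A: One transition state was computed per molecule, and more may exist.

B: And what stands behind the energies?

A: OrbMol v2 stands in for ωB97M-V/def2-TZVPD.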